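Groups at the reacting atoms first, as drawn: `CO[C:9]([O:5][CH2:1][C:7](c1cccc([N+](=O)[O-])c1)=[CH2:3])=[S:6]>>CO[C:9](=[O:5])[S:6][CH2:3][C:7](c1cccc([N+](=O)[O-])c1)=[CH2:1]`. As drawn, from left to right, this step is a [3,3] rearrangement of an O-allylic thiono compound to the S-allylic thiolo compound, drawn as one step. On the left, the thiono compound, C9 carries three heteroatoms: the oxygen of a methoxy group, O5 by a single bond, and S6 by a double bond. S6 has no other partner. O5 is bonded to C1, a methylene carbon, and C1 is bonded to C7. C7 bears a phenyl ring with a nitro group meta to the point of attachment, and its double bond runs out to C3, a terminal methylene. Read along the chain, that makes six atoms: S6, C9, O5, C1, C7, C3. The two ends of this chain, S6 and C3, have no bond between them on the left. On the right stands the thiolo compound, where C3 is the methylene bonded to sulfur and C1 is the terminal methylene. The new bond on the product side is S6-C3, between the sulfur and the carbon that was the terminal methylene on the left. The bond that is gone is O5-C1, which cuts the oxygen away from its methylene carbon. At C9, C9-O5 rises to a double bond and S6-C9 drops to a single bond. In the three-carbon unit, C1-C7 rises to a double bond and C7-C3 drops to a single bond. The comparison is of electronic energies in the gas phase; one set of geometries, optimised at B3LYP-D3(BJ)/def2-SVP, serves both levels; a reaction energy is the difference between the reactant and the product, each at its lowest located minimum. This step's reaction energy is -15.8 kcal/mol at B3LYP-D3(BJ)/def2-SVP and -17.4 kcal/mol at B3LYP-D3(BJ)/def2-TZVP; the shift is -1.6 kcal/mol. For this class (367 counted steps), shifts run from -2.7 kcal/mol to -1.8 kcal/mol in eight cases of ten, with a median of -2.3 kcal/mol; this step, one of those counted, lies over that span. On a further step of the class, take 2.3 kcal/mol off its reaction energy at B3LYP-D3(BJ)/def2-SVP to estimate the one at B3LYP-D3(BJ)/def2-TZVP, with a margin of 0.5 kcal/mol, that span's farthest reach from its median; it is the shift's spread that the margin measures: how near either level comes to the true value is another matter. On this step: -15.8 kcal/mol less 2.3 kcal/mol gives -18.1 kcal/mol; the calculation at B3LYP-D3(BJ)/def2-TZVP has -17.4 kcal/mol, a gap of 0.7 kcal/mol, outside the margin; taken over unchanged, the value at B3LYP-D3(BJ)/def2-SVP would lie 1.6 kcal/mol from the one at B3LYP-D3(BJ)/def2-TZVP.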